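Which bonds have to be made and broken in `CC(=O)[C:6]#[N+:4][O-:7].CN(C)C(=O)[C:1]#[CH:5]>>CC(=O)[c:6]1[n:4][o:7][cH:5][c:1]1C(=O)N(C)C`, and what barrier does the step have?

The step drawn here, read from left to right, is a 1,3-dipolar cycloaddition of a nitrile oxide to an alkyne. Two bonds have to be made, C6-C1 and O7-C5, and neither exists in the starting molecules. Two further bonds change as drawn: C6-N4 is a triple bond that drops to a double bond, and C1-C5 is a triple bond that also drops to a double bond. No atom or group leaves, and every atom of both molecules ends up in the one product.

Now look at each partner. The molecule `CC(=O)[C:6]#[N+:4][O-:7]` is the nitrile oxide. Its reacting chain runs from C6 through N4 to O7: N4 carries a formal positive charge, and O7 carries a formal negative charge. C6 bears an acetyl group, attached through the carbonyl carbon. The molecule `[CH:5]#[C:1]C(=O)N(C)C` is a terminal alkyne. C5 is its end carbon and bears a hydrogen. C1 bears a dimethylamide group, again attached through the carbonyl carbon.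

Each end of the three-atom chain meets one carbon of the alkyne: C6 pairs with C1, and O7 pairs with C5. The two carbonyl groups and the methyl groups are bystanders, and they gain no new bond in this step.

The product, `CC(=O)[c:6]1[n:4][o:7][cH:5][c:1]1C(=O)N(C)C`, holds a new five-membered ring, an isoxazole, closed by the two new bonds. The formal charges of the nitrile oxide are gone. In the ring, C6 bears the acetyl group, the neighbouring C1 bears the dimethylamide group, and C5 bears the hydrogen.

On geometries from B3LYP-D3(BJ)/def2-SVP throughout: electronic energies in the gas phase, with barriers from the separated molecules. The barrier of this step: 5.3 kcal/mol at B3LYP-D3(BJ)/def2-SVP; 9.3 kcal/mol at ωB97M-V/def2-TZVP; the move, +4.0 kcal/mol. Among the 107 steps of its class computed alike the median move is +4.4 kcal/mol; between +3.4 kcal/mol and +6.1 kcal/mol lie eight of ten: this step lies inside that span. For a next step of this class computed alike: add the class's median to the barrier at B3LYP-D3(BJ)/def2-SVP and allow for 1.7 kcal/mol: so near the sum came to the barrier at ωB97M-V/def2-TZVP in eight of ten or more of these steps. Held against this step: the sum, 9.7 kcal/mol, lies 0.4 kcal/mol from the barrier at ωB97M-V/def2-TZVP, 9.3 kcal/mol: inside the allowance.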